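`c1csc([C:8]#[N+:1][O-:5])c1.O=C1CC[CH:9]=[C:2]1Br`

The question: what number is "the barrier" of this step, when one saddle point can be quoted in several ways?

The ring in which the bonds change holds five atoms, C8, N1, O5, C2 and C9, in the reaction `c1csc([C:8]#[N+:1][O-:5])c1.O=C1CC[CH:9]=[C:2]1Br>>O=C1CC[C@H:9]2[C:8](c3cccs3)=[N:1][O:5][C@@:2]12Br`. The step drawn here, read from left to right, is a 1,3-dipolar cycloaddition of a nitrile oxide to an alkene. On the left, C8 carries the thiophene ring and is drawn triple-bonded to N1, which bears a positive charge, while O5 bears a negative one. In the other molecule, C2 carries the bromine and is bonded to the ketone carbon, and C9 is its alkene partner in the five-membered carbocycle. Two bonds form: C8-C9 is a new bond, and O5-C2 is a new bond. C9-C2 drops to a single bond. C8-N1 is drawn double on the right, and the drawn charges are gone. C2 keeps its bromine throughout, and the thiophene ring stays on C8.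

This leaves two questions open. How high is the saddle point that lies between these two ends? And how much does that figure move when the geometries stay fixed and only the level of theory used for the energy is changed?

Unless something else is named, barriers are counted from the separated molecules and given in electronic energy, in the gas phase, at ωB97M-V/def2-TZVP//B3LYP-D3(BJ)/def2-SVP. For this saddle point, the calculation arrives at a 14.0 kcal/mol barrier above the separated molecules, in electronic energy at ωB97M-V/def2-TZVP//B3LYP-D3(BJ)/def2-SVP in the gas phase.

Now the levels side by side: one set of structures, the saddle point and the minima on both sides as optimised at B3LYP-D3(BJ)/def2-SVP, gives a barrier in electronic energy above the separated molecules in the gas phase of 9.1 kcal/mol at B3LYP-D3(BJ)/def2-SVP, 17.0 kcal/mol at B3LYP/6-31G(d), 13.4 kcal/mol at M06-2X/6-31G(d), 9.2 kcal/mol at PBE0-D3(BJ)/def2-SVP and 14.0 kcal/mol at ωB97M-V/def2-TZVP. Each level can also be set against the level that produced the geometries. For the first of these comparisons, with B3LYP-D3(BJ)/def2-SVP as the reference, B3LYP/6-31G(d)//B3LYP-D3(BJ)/def2-SVP gives a barrier, counted from the separated molecules, that is 7.9 kcal/mol higher, in electronic energy in the gas phase. Turning to the second, with B3LYP-D3(BJ)/def2-SVP as the reference, M06-2X/6-31G(d)//B3LYP-D3(BJ)/def2-SVP gives a barrier, counted from the separated molecules, that is 4.3 kcal/mol higher, in electronic energy in the gas phase. In the third, with B3LYP-D3(BJ)/def2-SVP as the reference, PBE0-D3(BJ)/def2-SVP//B3LYP-D3(BJ)/def2-SVP moves the barrier, counted from the separated molecules, by no more than 0.1 kcal/mol, in electronic energy in the gas phase: the two values count as about the same.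

Where does the step lead, then, once both new bonds stand in the product ring? The geometry's own level gives a reaction energy of -28.2 kcal/mol between the minima at the two ends of the path, in electronic energy at B3LYP-D3(BJ)/def2-SVP in the gas phase. The home level gives a reaction energy of -38.4 kcal/mol between the minima at the two ends of the path, in electronic energy at ωB97M-V/def2-TZVP//B3LYP-D3(BJ)/def2-SVP in the gas phase.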